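The bonds to be broken in `COC(=O)C[n:2]1[n:6][n:4][c:1](C)[n:8]1>>COC(=O)C[N-:2][N+:8]#[C:1]C.[N:6]#[N:4]` are C1-N4 and N2-N6; no bond forms between atoms not already joined. As drawn, from left to right, this step is a loss of dinitrogen from a 2-substituted tetrazole to a nitrile imine. The reactant is a five-membered ring of four nitrogen atoms and one carbon atom. Around the ring the atoms run N2, N6, N4, C1, N8 and back to N2. C1 carries a methyl group; N2 carries a methylene group, which bears a methyl ester. The two breaks take N6 and N4 out of the ring as a pair, and that pair is dinitrogen, held by a triple bond N6-N4. The remaining atoms make up the nitrile imine, an open chain running from the methyl carbon through C1, N8 and N2 to the methylene carbon, with a triple bond drawn between C1 and N8. Its drawing places a formal positive charge on N8 and a formal negative charge on N2, whereas the reactant is drawn with no formal charge. N6 and N4 carry no substituent on either side. A reaction energy is the difference between the separate, relaxed molecules of the two sides; all energies are electronic energies in the gas phase; one set of geometries, optimised at B3LYP-D3(BJ)/def2-SVP, serves both levels. The reaction energy of this step is 24.1 kcal/mol at B3LYP-D3(BJ)/def2-SVP, 17.7 kcal/mol at B3LYP-D3(BJ)/def2-TZVP: a shift of -6.4 kcal/mol. Within the class, over 274 counted steps, the same change of level shifts the reaction energy by -7.1 kcal/mol in the median, by -7.6 kcal/mol to -6.4 kcal/mol in eight of ten; this step is among those counted and lies at the upper end of that span. As to a further step of the class, the estimate of the reaction energy at B3LYP-D3(BJ)/def2-TZVP is the value at B3LYP-D3(BJ)/def2-SVP less 7.1 kcal/mol, allowing 0.7 kcal/mol (how far that span reaches from its median); that margin is on the change of level alone. Worked on this step, 24.1 kcal/mol less 7.1 kcal/mol makes 17.0 kcal/mol, where B3LYP-D3(BJ)/def2-TZVP gives 17.7 kcal/mol, 0.7 kcal/mol away, inside the margin.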